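`FC(F)[CH2:9][OH:7].COC[C:5](C)=[O:8]>>FC(F)[CH:9]=[O:7].COC[C@H:5](C)[OH:8]` is the difluoromethyl member and `Fc1cccc([CH2:9][OH:7])c1.COC[C:5](C)=[O:8]>>Fc1cccc([CH:9]=[O:7])c1.COC[C@H:5](C)[OH:8]` is the 3-fluorophenyl member. Each of the two reactions drawn here, read from left to right, is an uncatalysed transfer of two hydrogens from an alcohol to a carbonyl group.

Both reactions share a ketone, `COC[C:5](C)=[O:8]`, whose carbonyl carbon C5 bears a methyl group and a methoxymethyl group and is double-bonded to O8. Both alcohols also share a reacting core: a carbon, C9, that carries the hydroxyl oxygen O7, with H7 on O7, and two hydrogens, one of which is H9. In each reaction, H9-C9 breaks and H9-C5 forms, while O7-H7 breaks and H7-O8 forms. Two bonds form and two break. As drawn, C9-O7 rises to a double bond and C5-O8 drops to a single bond.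

The one group that is changed stands directly on C9, an atom that loses a bond to hydrogen. In the difluoromethyl member, whose alcohol is `[OH:7][CH2:9]C(F)F`, this group is a carbon bearing two fluorines and one hydrogen, and that carbon is next to C9. In the 3-fluorophenyl member, whose alcohol is `[OH:7][CH2:9]c1cccc(F)c1`, it is a benzene ring joined to C9 through a ring carbon, with its fluorine meta to that carbon. The difluoromethyl member yields the aldehyde `[O:7]=[CH:9]C(F)F` and the 3-fluorophenyl member the aldehyde `[O:7]=[CH:9]c1cccc(F)c1`. Each also yields the secondary alcohol `COC[C@H:5](C)[OH:8]`, in which C5 carries the former H9 and O8 carries the former H7.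

All barriers here are electronic energies in the gas phase; for either member a barrier is the height above the separated molecules; which barrier is the lower is said only for gaps over 1.0 kcal/mol; each structure is the one optimised at B3LYP-D3(BJ)/def2-SVP, whatever the level of its energy. At B3LYP-D3(BJ)/def2-SVP, the difluoromethyl member has a barrier of 22.0 kcal/mol and the 3-fluorophenyl member one of 15.1 kcal/mol; the 3-fluorophenyl member's is the lower by 6.9 kcal/mol. At B3LYP-D3(BJ)/def2-TZVP one finds a barrier of 29.4 kcal/mol for the difluoromethyl member and of 20.9 kcal/mol for the 3-fluorophenyl member; the gap is 8.5 kcal/mol, and the lower barrier is the 3-fluorophenyl member's. Set against B3LYP-D3(BJ)/def2-SVP, B3LYP-D3(BJ)/def2-TZVP moves the difluoromethyl member's barrier by +7.4 kcal/mol and the 3-fluorophenyl member's by +5.8 kcal/mol: the gap (the 3-fluorophenyl member's barrier less the difluoromethyl member's) goes from -6.9 kcal/mol to -8.5 kcal/mol and so moves by 1.6 kcal/mol. Over 271 counted pairs, made of 267 reactions of this class, a barrier's move has a median size of 5.6 kcal/mol, a gap's move one of 0.4 kcal/mol, and eight of ten gaps move by no more than 0.8 kcal/mol; 163 of the pairs have a gap that is called at B3LYP-D3(BJ)/def2-SVP: at B3LYP-D3(BJ)/def2-TZVP the order is kept in 129 of these, turned round in none and too close to call in 34; the class's count takes in this pair too. With a further pair of the class in view, the gap at B3LYP-D3(BJ)/def2-TZVP is usually found within 0.8 kcal/mol of the gap at B3LYP-D3(BJ)/def2-SVP; a barrier by itself moves by 5.6 kcal/mol in the median, at least twice as far as a gap (0.4 kcal/mol); these numbers leave aside how near either level comes to the truth. This pair's own move of the gap, 1.6 kcal/mol, lies beyond the 0.8 kcal/mol that covers eight cases of ten; the order of the two holds, with the 3-fluorophenyl member the lower at B3LYP-D3(BJ)/def2-SVP as at B3LYP-D3(BJ)/def2-TZVP.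

How often such an estimate holds was counted on some computed cases of the class; for further cases it may hold less often.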